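`CC(Cl)=[C:5]=[O:2].CC(C)[C:1](C)=[C:4]=O`

Which bonds have to be made between C1, C4, C5 and O2, and which of the bonds already there have to give up a bond order? You can read that off the reaction as drawn: `CC(Cl)=[C:5]=[O:2].CC(C)[C:1](C)=[C:4]=O>>C/C(Cl)=[C:5]1/[O:2][C:4](=O)[C@@:1]1(C)C(C)C`. The step drawn here, read from left to right, is a [2+2] cycloaddition of two ketenes to a 4-alkylidene beta-lactone (the diketene type).

Start on the left side and ask what each molecule is. The chlorine-bearing ketene, `CC(Cl)=[C:5]=[O:2]`, has C5 as its central carbon. C5 is double-bonded to O2 on one side and, on the other, to a carbon that carries a chlorine atom and a methyl group. The other ketene, `C[C:1](=[C:4]=O)C(C)C`, has C4 as its central carbon, double-bonded to an unlabelled oxygen. Its outer carbon is C1, which carries a methyl group and an isopropyl group.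

What has to happen between these two molecules? You need two new bonds, each joining one molecule to the other. C1-C5 forms, from the outer carbon of the isopropyl-bearing ketene to the central carbon of the chlorine-bearing one. C4-O2 forms, from the central carbon of the isopropyl-bearing ketene to the oxygen of the chlorine-bearing one. And the bonds already there? C1-C4 drops to a single bond, and C5-O2 drops to a single bond.

What is new in the product, `C/C(Cl)=[C:5]1/[O:2][C:4](=O)[C@@:1]1(C)C(C)C`? You find a four-membered ring of C1, C4, O2 and C5. C1 is now a ring carbon bearing the methyl and isopropyl groups, C4 is a ring carbon with its unlabelled oxygen as a carbonyl group, and C5 is a ring carbon with a double bond out of the ring to the carbon carrying chlorine and methyl.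

Counted from the separated molecules; in this class two molecules meet at the saddle point; all at B3LYP-D3(BJ)/def2-SVP in the gas phase, the geometries and harmonic frequencies too. Zero-point energy is what a molecule's vibrations keep at absolute zero; a barrier takes in its change from starting point to saddle point. The barrier goes from 14.9 kcal/mol in electronic energy to 16.1 kcal/mol with zero-point energy: by +1.2 kcal/mol. 272 reactions of the class are counted: their median correction is +1.3 kcal/mol, and four of five run from +0.8 kcal/mol to +1.9 kcal/mol. A margin of 0.6 kcal/mol around the electronic barrier plus 1.3 kcal/mol took in at least four in five of these reactions: keep it for a further reaction. Here: 16.2 kcal/mol by the sum, 16.1 kcal/mol by the calculation: 0.1 kcal/mol apart, inside the margin.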